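I read the drawing: `CC[C:1](=[O:9])/[CH:4]=[C:3](/C)[O:8][C:6](=O)c1cc(F)cc(F)c1>>CC/[C:1]([O:9][C:6](=O)c1cc(F)cc(F)c1)=[CH:4]/[C:3](C)=[O:8]`. C1 carries the ethyl group and the ketone oxygen O9. C3 carries the methyl group and the enol oxygen O8. C4 stands between them and holds one hydrogen. C6 is the acyl carbon on O8. It bears its own carbonyl oxygen and a ring with two fluorines.

The step drawn here, read from left to right, is a 1,5-shift of an acyl group between the two oxygens of an enol ester of a 1,3-dicarbonyl compound.

I commit to the bookkeeping. O9-C6 forms and O8-C6 breaks. C1-C4 rises to a double bond and C3-O8 rises to a double bond. O9-C1 drops to a single bond and C4-C3 drops to a single bond.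

Now the forecast from these structures. The forecaster pictured one cyclic transition state with C6 partly bonded to both oxygens. It reasoned that the cost would lie in pyramidalizing C6 and in pushing electron density from O9 into it. The forecaster thought the two fluorines would make C6 more electrophilic and lower the barrier a little. It also expected the conjugated backbone to make the cyclic arrangement easy to reach. The forecaster inferred a barrier height from these costs. The forecaster reasoned that the two sides were near-twins, differing in which carbon held the ketone and which the enol ester. It thought the ethyl group on the enol carbon would stabilize the double bond slightly. The product was expected to lie almost level with the reactant, a very small amount uphill.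

I need a convention before any energy: the level is ωB97M-V/def2-TZVP//B3LYP-D3(BJ)/def2-SVP in the gas phase and the energies are given in electronic energy, unless something else is named; a barrier is counted from the reactant at its lowest located minimum. For this step the calculation has a barrier of 15.6 kcal/mol in electronic energy above the reactant at its lowest located minimum at ωB97M-V/def2-TZVP//B3LYP-D3(BJ)/def2-SVP in the gas phase.

The blind forecast of 26.0 kcal/mol for the barrier in electronic energy above the reactant at its lowest located minimum at ωB97M-V/def2-TZVP//B3LYP-D3(BJ)/def2-SVP in the gas phase lies 10.4 kcal/mol over the calculated value.

I stay at the same saddle point and change the kind of energy. Next comes a barrier of 15.0 kcal/mol in electronic energy with zero-point energy above the reactant at its lowest located minimum at ωB97M-V/def2-TZVP//B3LYP-D3(BJ)/def2-SVP in the gas phase. I write down a barrier of 14.6 kcal/mol in enthalpy above the reactant at its lowest located minimum at ωB97M-V/def2-TZVP//B3LYP-D3(BJ)/def2-SVP in the gas phase. Then I reach a barrier of 16.2 kcal/mol in free energy (harmonic, 1 atm) above the reactant at its lowest located minimum at ωB97M-V/def2-TZVP//B3LYP-D3(BJ)/def2-SVP in the gas phase. I swap the treatment of the low modes and note a barrier of 15.7 kcal/mol in free energy (low modes after Grimme, 1 atm) above the reactant at its lowest located minimum at ωB97M-V/def2-TZVP//B3LYP-D3(BJ)/def2-SVP in the gas phase.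

One thing remains here, the reference state. For dissolved species, the standard state of a free energy is the fixed reference concentration at which each species is counted. With that change I note a barrier of 16.2 kcal/mol in free energy (harmonic, 1 M) above the reactant at its lowest located minimum at ωB97M-V/def2-TZVP//B3LYP-D3(BJ)/def2-SVP in the gas phase. The low-mode treatment on the same reference brings a barrier of 15.7 kcal/mol in free energy (low modes after Grimme, 1 M) above the reactant at its lowest located minimum at ωB97M-V/def2-TZVP//B3LYP-D3(BJ)/def2-SVP in the gas phase.

Now the zero of the count. The path has a starting minimum of its own, and I count from it next. That zero gives a barrier of 15.5 kcal/mol in electronic energy above the minimum at the reactant end of the path at ωB97M-V/def2-TZVP//B3LYP-D3(BJ)/def2-SVP in the gas phase.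

Last, I ask where the step leads. I find a reaction energy in electronic energy between the separate, relaxed molecules of the two sides at ωB97M-V/def2-TZVP//B3LYP-D3(BJ)/def2-SVP in the gas phase that comes to 0.4 kcal/mol. The calculation has a reaction energy in electronic energy between the minima at the two ends of the path at ωB97M-V/def2-TZVP//B3LYP-D3(BJ)/def2-SVP in the gas phase that comes to 0.4 kcal/mol. I also note a reaction energy in electronic energy between the minima at the two ends of the path at B3LYP-D3(BJ)/def2-SVP in the gas phase that comes to 0.6 kcal/mol.

The blind forecast of 0.5 kcal/mol for the reaction energy in electronic energy between the separate, relaxed molecules of the two sides at ωB97M-V/def2-TZVP//B3LYP-D3(BJ)/def2-SVP in the gas phase lies 0.1 kcal/mol over the calculated value and counts as a hit.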